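The question is which bonds change in the step `COC(OC)[C:8]1=[CH:2][CH2:3]N(C)[CH2:6]1>>COC(OC)[c:8]1[cH:2][cH:3]n(C)[cH:6]1.[H][H]`, and what the calculation gives for its barrier. The bond to be made is H3-H6, and the bonds to be broken are H3-C3 and C6-H6. As drawn, from left to right, this step is a loss of dihydrogen from a five-membered ring (a 1,4-elimination across the ring). The reactant, `COC(OC)[C:8]1=[CH:2][CH2:3]N(C)[CH2:6]1`, is a dihydropyrrole: a five-membered ring of four carbons and one nitrogen. Round the ring from the nitrogen the atoms run C3, C2, C8 and C6, and C6 is bonded to the nitrogen again. The one double bond of the ring lies between C2 and C8. C3 and C6 are the two ring carbons joined to the nitrogen, and each is a methylene carbon: C3 bears H3 and a second hydrogen with no label, and C6 bears H6 and likewise a second hydrogen with no label. C2 bears one hydrogen. C8 bears no hydrogen; its substituent is a dimethoxymethyl group, a carbon with one hydrogen and two methoxy groups. The nitrogen bears a methyl group. H3 and H6 therefore stand on the two carbons that flank the nitrogen, one on each, and neither stands on a carbon of the double bond. In the same step C3-C2 rises to a double bond, C8-C6 rises to a double bond, and C2-C8 drops to a single bond. The product `COC(OC)[c:8]1[cH:2][cH:3]n(C)[cH:6]1` is a pyrrole with these two double bonds in its ring, and C3 and C6 now bear one hydrogen each. H3 and H6 leave as dihydrogen, `[H][H]`. Both barriers are electronic energies in the gas phase, counted from the reactant at its lowest located minimum, on geometries from B3LYP-D3(BJ)/def2-SVP. From B3LYP/def2-SVP to B3LYP-D3(BJ)/def2-SVP this step's barrier goes from 46.7 kcal/mol to 44.7 kcal/mol: by -2.0 kcal/mol. Its class, 149 steps computed alike, has a median of -1.5 kcal/mol for that change, with eight of ten from -2.1 kcal/mol to -0.9 kcal/mol: this step lies inside that span. Add the class's median to a barrier at B3LYP/def2-SVP: in eight of ten or more of these steps the sum lay within 0.6 kcal/mol of the barrier at B3LYP-D3(BJ)/def2-SVP; on a next step of the class allow for as much. For this step the sum is 45.2 kcal/mol and the barrier at B3LYP-D3(BJ)/def2-SVP 44.7 kcal/mol: 0.5 kcal/mol apart, within the allowance.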